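Notes for myself on `FC(F)[CH2:1][OH:5].FC(F)(F)[C:2](C1OCCO1)=[O:6]>>FC(F)[CH:1]=[O:5].FC(F)(F)[C@@H:2](C1OCCO1)[OH:6]`.

The forecaster pictured H1 passing from C1 to C2 while H5 passes from O5 to O6, with the two motions coupled. The forecaster reasoned that no catalyst or metal would hold the two oxygens together, so the saddle should be tight. The forecaster expected the trifluoromethyl group on C2 and the dioxolane ring to make that carbonyl eager to take H1. The forecaster also expected the difluoromethyl group on C1 to make the alcohol a poor source of H1. The forecaster judged the barrier from these opposing pulls and from the absence of any catalyst. H1 should sit roughly midway between the two carbons at the saddle, and H1-C1 should be stretched to match. H5-O6 was expected to be still forming there. The forecaster reasoned that the pulls at C2 and C1 would roughly cancel, so the transition state should sit near the middle of the path.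

Now back to the drawing, then on to the calculation. As drawn, from left to right, this step is an uncatalysed transfer of two hydrogens from an alcohol to a carbonyl group. Partner A is `[OH:5][CH2:1]C(F)F`, which bears C1, H5, O5 and H1, and partner B is `[O:6]=[C:2](C1OCCO1)C(F)(F)F`, which bears C2 and O6. Reading the right-hand side, the products are `[O:5]=[CH:1]C(F)F` and `[OH:6][C@H:2](C1OCCO1)C(F)(F)F`. H1-C2 and H5-O6 form, while H1-C1 and O5-H5 break. C1-O5 gains double-bond character and C2-O6 drops to a single bond.

What does the saddle point look like? It has a single imaginary frequency of 1449i cm-1, and the path has a single stage. Take the carbon side of the transfer next. The optimised structures place H1-C1 at 1.10 Å at the reactant end of the path and H1-C1 at 1.35 Å at the transition state. The forecast of 1.40 Å for H1-C1 was 0.05 Å too long, which counts as a hit. Over on the oxygen side, the saddle point has H5-O6 at 1.21 Å, against H5-O6 at 0.97 Å at the product end of the path. The blind forecast of 1.20 Å for H5-O6 at the transition state was 0.01 Å too short, which counts as a hit. The two remaining bonds come with H1-C2 at 1.33 Å and O5-H5 at 1.17 Å.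

Lengths alone leave open how far each bond has come. For what comes next, by bond order is meant the Wiberg bond order in the IAO basis, by charge the IAO charge, at B3LYP-D3(BJ)/def2-SVP. The bond order of H1-C2 at the transition state, 0.47, and that of H5-O6, 0.42, are about the same, and the bond order of H1-C1 at the transition state, 0.45, and that of O5-H5, 0.45, are about the same. The two carbon-oxygen bonds stand at a C1-O5 bond order of 1.33 at the transition state and a C2-O6 bond order of 1.32. On average the four forming and breaking bonds stand at 51% of their change in bond order, and at the transition state, H1-C2, H5-O6, H1-C1 and O5-H5 are about equally far along. The blind forecast that the transition state would be central holds: the saddle point is central.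

Worth noting where the charge goes too. The carbinol carbon carries a charge of -0.06 e on C1 at the reactant end of the path and a charge of 0.12 e on C1 at the transition state. The carbonyl oxygen of the other molecule carries a charge of -0.34 e on O6 at the reactant end of the path and a charge of -0.45 e on O6 at the transition state. Over the whole saddle point, partner A has given up 0.24 e of charge at the transition state, and partner B has taken up 0.24 e of charge at the transition state.

Now the energies. Unless something else is named, barriers are counted from the complex of the two partners and given in electronic energy, in the gas phase, at ωB97M-V/def2-TZVP//B3LYP-D3(BJ)/def2-SVP. The two ends of the path are separated by a -2.2 kcal/mol reaction energy in electronic energy between the minima at the two ends of the path at ωB97M-V/def2-TZVP//B3LYP-D3(BJ)/def2-SVP in the gas phase. Pulling the saddle point apart into its two distorted molecules, the electronic distortion energy of partner A at B3LYP-D3(BJ)/def2-SVP in the gas phase, 48.0 kcal/mol, is larger than that of partner B, 16.1 kcal/mol. The 48.0 kcal/mol of electronic energy to distort partner A, the 16.1 kcal/mol of electronic energy to distort partner B and the electronic interaction energy of -45.7 kcal/mol between them add up to the barrier of 18.4 kcal/mol in electronic energy above the separated molecules at B3LYP-D3(BJ)/def2-SVP in the gas phase. For the step itself, the calculation returns a barrier that comes to 33.4 kcal/mol in electronic energy above the complex of the two partners at ωB97M-V/def2-TZVP//B3LYP-D3(BJ)/def2-SVP in the gas phase. The blind forecast of 38.0 kcal/mol for the barrier in electronic energy above the complex of the two partners at ωB97M-V/def2-TZVP//B3LYP-D3(BJ)/def2-SVP in the gas phase was 4.6 kcal/mol too high.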